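Question: for the step `[H]/N=C(/C)[NH:8][O:7][N:1]=C>>[H]/N=C(/C)[N@@H+:8]([N:1]=C)[O-:7]`, what would be forecast from the structures alone for the barrier, for the lengths of the two changing bonds and for the position of the transition state, and what does the calculation give on each item?

The forecaster pictured the step as a swing of the methyleneamino nitrogen from the oxygen to the neighbouring amidine nitrogen. It reasoned that the migrating atom would be partly bonded to both neighbours at the top of the path. The drawn structures show what has to happen. In the reactant `[H]/N=C(/C)[NH:8][O:7][N:1]=C` N1 is bonded to O7, and O7 is bonded to N8. In the product `[H]/N=C(/C)[N@@H+:8]([N:1]=C)[O-:7]` N8 carries a formal positive charge and O7 a formal negative one. N8-N1 forms and O7-N1 breaks, and no other bond changes.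

The forecaster argued, mistakenly, that the amidine group should help the nitrogen next to it to attack and to bear the growing positive charge; in fact the group's C=N bond draws on that nitrogen's lone pair and cannot delocalise an ammonium charge there. It thought that the product, with its separated charges and no solvent around it, would be less stable than the neutral reactant. From this the forecaster inferred that the transition state should look like the product side, with the new bond between the nitrogens advanced and the old bond to oxygen stretched. For both lengths the forecaster expected values roughly midway, leaning toward the product. As to the height, the forecaster reasoned that a shift through a three-membered arrangement would be costly because overlap should be poor in so bent a geometry. Adding the unfavourable reaction energy, it expected a high barrier.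

Now the calculation, beginning with the geometry. The optimised saddle point has an N8-N1 distance of 1.72 Å at the transition state. On this length, the forecast of 1.80 Å for N8-N1 is 0.08 Å longer than the calculated value and counts as a hit. For reference, the path ends with an N8-N1 distance of 1.70 Å at the product end of the path. The bond that breaks starts from an O7-N1 distance of 1.41 Å at the reactant end of the path, and the saddle point shows an O7-N1 distance of 1.80 Å at the transition state. The forecast of 1.78 Å for O7-N1 is 0.02 Å shorter than the calculated value and counts as a hit.

The energy comes next, and a convention is needed for it: barriers are counted from the minimum at the reactant end of the path; unless something else is named they are given in electronic energy, in the gas phase, at ωB97M-V/def2-TZVP//B3LYP-D3(BJ)/def2-SVP. The climb from `[H]/N=C(/C)NON=C` comes out as a barrier of 75.7 kcal/mol in electronic energy above the minimum at the reactant end of the path at ωB97M-V/def2-TZVP//B3LYP-D3(BJ)/def2-SVP in the gas phase. Regarding that height, the blind forecast of 44.0 kcal/mol for the barrier in electronic energy above the minimum at the reactant end of the path at ωB97M-V/def2-TZVP//B3LYP-D3(BJ)/def2-SVP in the gas phase lies 31.7 kcal/mol under the calculated value.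

What remains is where on the path the saddle point lies. A word on the quantities used: the charges are IAO charges and the bond orders are of Wiberg's kind, in the IAO basis, at B3LYP-D3(BJ)/def2-SVP. In the computed structure, N8-N1 stands at 85% of its change in bond order at the transition state, and O7-N1 stands at 70% of its change in bond order. Over both bonds, on average the two forming and breaking bonds stand at 77% of their change in bond order. For the position itself, the blind forecast that the transition state would be late holds: the transition state is late.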